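What does the step `CC/[CH:1]=[N+:7](/C)[O-:8].N#CC[CH:6]=[CH2:2]>>CC[C@@H:1]1[N:7](C)[O:8][C@@H:6](CC#N)[CH2:2]1` make of its two molecules, bond by bond?

The nitrone `CC/[CH:1]=[N+:7](/C)[O-:8]` has C1 as its carbon end: C1 bears an ethyl group and one hydrogen and is double-bonded to N7. N7 bears a methyl group and O8, with a formal positive charge on N7 and a formal negative charge on O8. The alkene `N#CC[CH:6]=[CH2:2]` has a methylene end, C2, double-bonded to C6, and C6 bears a cyanomethyl group and one hydrogen.

As drawn, from left to right, this step is a 1,3-dipolar cycloaddition of a nitrone to an alkene.

The product `CC[C@@H:1]1[N:7](C)[O:8][C@@H:6](CC#N)[CH2:2]1` is one neutral molecule built on a saturated ring of five atoms, with a nitrogen and an oxygen as neighbours in it. Two bonds form: C1-C2 joins the carbon end of the nitrone to the methylene end of the alkene, and O8-C6 joins the oxygen of the nitrone to the other alkene carbon. No bond breaks. C1-N7 drops to a single bond, and C2-C6 drops to a single bond. The formal charges on N7 and O8 are gone. C1 and C6 are drawn as stereocentres in the product, and C2 is a ring methylene between them.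

One set of geometries, optimised at B3LYP-D3(BJ)/def2-SVP, serves both levels; all energies are electronic energies in the gas phase; reaction energies are differences between the separate, relaxed molecules of the two sides.

At B3LYP-D3(BJ)/def2-SVP this step's reaction energy is -32.0 kcal/mol; at ωB97M-V/def2-TZVP it is -35.7 kcal/mol: the reaction energy shifts by -3.7 kcal/mol.

Over 482 counted steps of this class, the median shift is -3.8 kcal/mol, with eight of ten between -6.0 kcal/mol and -2.4 kcal/mol; among those counted, this step lies inside that span.

For a further step in this class, the estimate of the reaction energy at ωB97M-V/def2-TZVP is the value at B3LYP-D3(BJ)/def2-SVP less 3.8 kcal/mol, give or take 2.2 kcal/mol (how far the span above reaches from its median); the margin tells how well the one level can stand in for the other in this class, not how accurate either is.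

This step by the rule: -32.0 kcal/mol less 3.8 kcal/mol comes to -35.8 kcal/mol; at ωB97M-V/def2-TZVP the calculation gives -35.7 kcal/mol; 0.1 kcal/mol apart, inside the margin.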